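At the reactant end of the path, before any bond has started to change, there is one molecule. The reaction as drawn is `CS[C:6](=[S:4])[O:5][CH2:7][CH2:1]C=O>>CS[C:6]([SH:4])=[O:5].O=C[CH:1]=[CH2:7]`. As drawn, from left to right, this step is a Chugaev elimination.

What is this one molecule? It is `CS[C:6](=[S:4])[O:5][CH2:7][CH2:1]C=O`, an open chain with an aldehyde at one end and a thiocarbonyl carbon near the other. That carbon is C6. It carries a methylthio group, a double bond to S4 and a single bond to O5. O5 links C6 to C7, a methylene carbon. C7 is joined to C1, which in turn is joined to the aldehyde carbon.

Which groups stand on or next to the reacting atoms? C1 bears the formyl group, H1 and another hydrogen. C7 bears two hydrogens, and O5 and C1 are its other neighbours. C6 bears the methylthio group, whose sulfur carries no label: none of its bonds is among those that change.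

Which bonds change? Two bonds break, H1-C1 and C7-O5, and one forms, H1-S4. H1 thus passes from C1 to S4, and the link between O5 and C7 is lost. In the same step, C1-C7 rises to a double bond, O5-C6 rises to a double bond, and C6-S4 drops to a single bond.

What stands at the product end? Two molecules stand there. One is `CS[C:6](=[O:5])[SH:4]`, in which C6 still bears the methylthio group, now with a double bond to O5 and a single bond to S4, and S4 holds the former H1. The other is `[CH2:7]=[CH:1]C=O`, in which C1 and C7 share a double bond and C1 still bears the formyl group. The three carbons of the old chain stay joined to one another.

What shape do the reacting atoms take on the way? At the saddle point, H1, S4, C6, O5, C7 and C1 form a ring of six atoms, and the carbonyl of the formyl group is s-cis to the forming C1-C7 double bond.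

How high is that saddle point, and how far along its path does it lie?

How far a bond has come means the share that it has made of its change in Wiberg bond order between the path's two ends; energies are electronic, at B3LYP-D3(BJ)/def2-SVP, in the gas phase, counted from the minimum at the reactant end of the path. 35.1 kcal/mol is the barrier, +6.7 kcal/mol the reaction energy. At the saddle point H1-S4 measures 1.65 Å (bond order 0.47), H1-C1 measures 1.37 Å (bond order 0.43) and C7-O5 measures 1.91 Å (bond order 0.43).

At the saddle point the three forming and breaking bonds have come 51% of their way on the mean; its class, 110 steps computed alike, has a median of 46%, with eight of ten from 41% to 50%: this step lies at the upper edge of that span, within a point of its end. These steps split at their median reaction energy, +5.0 kcal/mol: the less uphill half has its saddle points at a median of 44%, the other half at 47%: in this class the bonds have come less far at the saddle points of the less uphill steps; this step is of the more uphill half. Beside two other classes computed alike, from the most downhill on, each with its median reaction energy and the median of how far the bonds have come at its saddle points: 244 steps of the kind a [4+2] cycloaddition of an alpha-oxoketene with an alkyne to a 4H-pyran-4-one: -58.4 kcal/mol, 24%; 153 steps of the kind a hetero-Diels-Alder reaction of a heterodiene with an alkene: -28.7 kcal/mol, 36%; this step's own class, 110 steps: +5.0 kcal/mol, 46%. A next step of this step's class has 5 points to allow for around the class's median: eight of ten or more of its steps keep within that; less far the less uphill that next step is.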